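Two bonds have to be made in `C[C:3](C#N)=[N+:8]=[N-:9].CC[CH:7]=[S:5]>>CC[C@@H:7]1[N:9]=[N:8][C@:3](C)(C#N)[S:5]1`: C3-S5 and N9-C7. Nothing in the drawing breaks outright. S5-C7 drops to a single bond, and C3-N8 drops to a single bond. N8 and N9 stay bonded to each other throughout the drawn change. On one side, C3 bears a methyl group and a cyano group; on the other, C7 bears an ethyl group and a hydrogen and is joined to S5. Each new bond links an end of one partner to an end of the other, so a ring closes in the product, made of C3, N8, N9, C7 and S5. Both C3 and C7 are stereocentres in the product as drawn. The step drawn here, read from left to right, is a 1,3-dipolar cycloaddition of a diazo compound to a thiocarbonyl group.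

The saddle point of this step was located at B3LYP-D3(BJ)/def2-SVP, and there the reacting atoms form a ring of five atoms. The minima on both sides were optimised at that same level. Every other level discussed here is a single point on those geometries, and the discussion concerns this one saddle point and these levels alone. How high does the saddle point stand? How far does that number differ from one level to the next? And what does a second starting point, the complex of the two partners, make of the barrier? Energies are given in electronic energy at B3LYP-D3(BJ)/def2-SVP in the gas phase and a barrier is counted from the separated molecules, unless something else is named.

The shifts come before the barriers themselves. Begin with the level that keeps the basis set of the geometry's own level. In electronic energy in the gas phase, the change from B3LYP-D3(BJ)/def2-SVP to PBE0-D3(BJ)/def2-SVP//B3LYP-D3(BJ)/def2-SVP moves the barrier, counted from the separated molecules, by 0.9 kcal/mol: the two values count as about the same. The next level in the sequence also carries another basis set. In electronic energy in the gas phase, the change from B3LYP-D3(BJ)/def2-SVP to M06-2X/def2-TZVP//B3LYP-D3(BJ)/def2-SVP raises the barrier, counted from the separated molecules, by 4.8 kcal/mol. The third level shares that second basis set. In electronic energy in the gas phase, the change from B3LYP-D3(BJ)/def2-SVP to ωB97X-D/def2-TZVP//B3LYP-D3(BJ)/def2-SVP raises the barrier, counted from the separated molecules, by 6.9 kcal/mol.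

Now the barriers, level by level in the same sequence. The starting value for all three shifts is a barrier of 2.4 kcal/mol in electronic energy above the separated molecules at B3LYP-D3(BJ)/def2-SVP in the gas phase. The level taken next assigns this saddle point two numbers, one for each starting point: a barrier of 1.5 kcal/mol in electronic energy above the separated molecules at PBE0-D3(BJ)/def2-SVP//B3LYP-D3(BJ)/def2-SVP in the gas phase and a barrier of 7.7 kcal/mol in electronic energy above the complex of the two partners at PBE0-D3(BJ)/def2-SVP//B3LYP-D3(BJ)/def2-SVP in the gas phase. Keep basis-set superposition in mind: with a double-zeta basis, partners that sit close use each other's basis functions, so the complex and the saddle point both come out a few kcal/mol too low relative to the separated molecules. The remaining two levels are counted from the separated molecules alone. The next of them gives the saddle point a barrier of 7.2 kcal/mol in electronic energy above the separated molecules at M06-2X/def2-TZVP//B3LYP-D3(BJ)/def2-SVP in the gas phase. The last assigns it a barrier of 9.3 kcal/mol in electronic energy above the separated molecules at ωB97X-D/def2-TZVP//B3LYP-D3(BJ)/def2-SVP in the gas phase.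

What, then, lies at the far end of the step, where the ring of the product is closed? The same sequence of levels applies. The starting value here is a reaction energy of -29.7 kcal/mol in electronic energy between the separate, relaxed molecules of the two sides at B3LYP-D3(BJ)/def2-SVP in the gas phase. The next level assigns the step a reaction energy of -36.8 kcal/mol in electronic energy between the separate, relaxed molecules of the two sides at PBE0-D3(BJ)/def2-SVP//B3LYP-D3(BJ)/def2-SVP in the gas phase. After it stands a reaction energy of -32.5 kcal/mol in electronic energy between the separate, relaxed molecules of the two sides at M06-2X/def2-TZVP//B3LYP-D3(BJ)/def2-SVP in the gas phase. The sequence closes with a reaction energy of -31.3 kcal/mol in electronic energy between the separate, relaxed molecules of the two sides at ωB97X-D/def2-TZVP//B3LYP-D3(BJ)/def2-SVP in the gas phase.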